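`c1cc([C:4]2([C:6](=[O:9])[N-:8][Cl:7])CC2)co1`

Bonds to track in this step: C4-N8 has to form, while C4-C6 and N8-Cl7 have to break, and the whole change as drawn is `c1cc([C:4]2([C:6](=[O:9])[N-:8][Cl:7])CC2)co1>>c1cc([C:4]2([N:8]=[C:6]=[O:9])CC2)co1.[Cl-:7]`. The step drawn here, read from left to right, is a Hofmann rearrangement of an N-haloamide anion to an isocyanate and a halide ion.

Now the structures, atom by atom. C4 belongs to a three-membered carbon ring, and it also carries the furan ring and the carbonyl carbon C6. C6 holds O9 by a double bond and N8 by a single bond. N8 carries the formal negative charge and the chlorine Cl7. On the right of the arrow C4 is bonded to N8, C6 stands between N8 and O9 with a double bond to each, and Cl7 is a free chloride ion. So C4 trades its partner C6 for N8, the neighbour of C6, and the three-membered ring and the furan ring are drawn unchanged on both sides. C6-N8 rises to a double bond. Two bonds break and one forms, and what is open is how the three of them share the path.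

For the energies, here the level is B3LYP-D3(BJ)/ma-def2-SVP (with p functions on hydrogen) in a conductor-like polarizable continuum model of water, energies are told in electronic energy and a barrier is measured from the minimum at the reactant end of the path, save where something else is named; the geometries were optimised in that medium too. For the bonds, bond orders are Wiberg bond orders in the IAO basis.

The atoms to watch along the path are C4, N8 and Cl7, with C6 as the atom that C4 has to let go of. Once 2% of the stretch of the path in which the bonds change lies behind, the electronic energy at B3LYP-D3(BJ)/ma-def2-SVP (with p functions on hydrogen) in a conductor-like polarizable continuum model of water has come to 4.4 kcal/mol above the minimum at the reactant end of the path; C4-N8 measures 2.33 Å (bond order 0.04), C4-C6 measures 1.57 Å (0.86), N8-Cl7 measures 1.97 Å (0.83).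

Where does the transition state lie? The transition state is reached at 34% of the stretch of the path in which the bonds change. And what do the three bonds look like there? Once 34% of the stretch of the path in which the bonds change lies behind, the electronic energy at B3LYP-D3(BJ)/ma-def2-SVP (with p functions on hydrogen) in a conductor-like polarizable continuum model of water has come to 13.1 kcal/mol above the minimum at the reactant end of the path; C4-N8 measures 2.06 Å (bond order 0.26), C4-C6 measures 1.67 Å (0.61), N8-Cl7 measures 2.42 Å (0.33).

How high is that climb? The calculation gives a 13.1 kcal/mol barrier at B3LYP-D3(BJ)/ma-def2-SVP (with p functions on hydrogen) in a conductor-like polarizable continuum model of water, in electronic energy, above the minimum at the reactant end of the path. Right beside it stands a 20.8 kcal/mol barrier at ωB97M-V/def2-TZVP//B3LYP-D3(BJ)/ma-def2-SVP (with p functions on hydrogen) in a conductor-like polarizable continuum model of water, in electronic energy, above the minimum at the reactant end of the path.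

How far have the bonds come at this saddle point, counted by bond order? The three forming and breaking bonds have made 41% of their change in bond order at the transition state, on average: by that measure (under 40% early, over 60% late) it is central; where it lies on the way, in per cent of the stretch, is another measure. How does N8-Cl7 stand against the two carbon bonds there? N8-Cl7 is further along than C4-N8 at the transition state, and N8-Cl7 is further along than C4-C6 at the transition state.

The path runs in one stage. Do the three bonds change together or one after the other? Along the path C4-N8 lags behind N8-Cl7, and along the path N8-Cl7 changes before C4-C6. And where on the stretch does each bond pass its midpoint? N8-Cl7 is half changed at 28% of the stretch of the path in which the bonds change, C4-C6 is half changed at 44% of that stretch, and C4-N8 is half changed at 51% of that stretch.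

The three bonds to read once more are C4-N8, C4-C6 and N8-Cl7. Once 98% of the stretch of the path in which the bonds change lies behind, the electronic energy at B3LYP-D3(BJ)/ma-def2-SVP (with p functions on hydrogen) in a conductor-like polarizable continuum model of water has come to 29.8 kcal/mol below the minimum at the reactant end of the path; C4-N8 measures 1.49 Å (bond order 0.87), C4-C6 measures 2.16 Å (0.05), N8-Cl7 measures 3.09 Å (0.01). The path goes on beyond the point at 98% of that stretch: the energy there is still 15.5 kcal/mol above the minimum at the product end of the path. The step as a whole carries a reaction energy of -45.3 kcal/mol at B3LYP-D3(BJ)/ma-def2-SVP (with p functions on hydrogen) in a conductor-like polarizable continuum model of water, in electronic energy, between the minima at the two ends of the path. On the same geometries the more reliable ωB97M-V/def2-TZVP gives this step a reaction energy of -37.8 kcal/mol.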